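What barrier, what lengths for the two forming bonds at the transition state and what position on the path belong to the step `C1CC1[C:5]#[N+:4][O-:1].COC[C:2]#[CH:3]>>COC[c:2]1[c:5](C2CC2)[n:4][o:1][cH:3]1`?

The forecaster thought that the compact cyclopropyl group on C5 would be a weak donor with a slight effect on the step. As drawn, from left to right, this step is a 1,3-dipolar cycloaddition of a nitrile oxide to an alkyne. Partner A is `[O-:1][N+:4]#[C:5]C1CC1`, which bears O1, N4 and C5, and partner B is `[CH:3]#[C:2]COC`, which bears C2 and C3. In partner A, O1 is bonded to N4 and N4 to C5, with the formal positive charge on N4 and the formal negative charge on O1. In partner B, C2 and C3 share the triple bond; C3 carries a hydrogen and C2 carries the methoxymethyl group. The two new bonds are C5-C2 and O1-C3, and the product `COCc1conc1C1CC1` holds a ring of five atoms.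

The forecaster judged that the methoxymethyl group on C2 would do little to activate the triple bond, since it would withdraw inductively and stand out of conjugation with it. It reasoned that setting the substituted C2 against the substituted C5 would bring the two groups close at the transition state. The forecaster expected a barrier somewhat raised by that closeness. The forecaster mistook the carbon end of partner A for the better nucleophile, which in a nitrile oxide is the oxygen end, and reasoned that the internal alkyne carbon C2 would be the more electrophilic one. The forecaster concluded that C5-C2 would be the shorter of the two forming bonds at the transition state and that O1-C3 would be the longer. Both distances were expected to stay distant from their final bonded values, and the alkyne should bend only slightly. The forecaster inferred an early transition state for an exothermic ring closure.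

The answer now comes from the calculation: what follows is electronic energy with zero-point energy at ωB97M-V/def2-TZVP on geometries from B3LYP-D3(BJ)/def2-SVP in the gas phase wherever nothing else is named, with each barrier counted from the separated molecules. The saddle point carries a single imaginary frequency of 401i cm-1, and the path runs in one stage. Over the whole step the calculation has a reaction energy of -80.2 kcal/mol in electronic energy with zero-point energy between the separate, relaxed molecules of the two sides at ωB97M-V/def2-TZVP//B3LYP-D3(BJ)/def2-SVP in the gas phase.

What does it cost to bring the two partners into their geometries at the transition state? The electronic distortion energy of partner A at B3LYP-D3(BJ)/def2-SVP in the gas phase, 16.5 kcal/mol, is larger than that of partner B, 5.7 kcal/mol. Split into its parts, the 16.5 kcal/mol of electronic energy to distort partner A, the 5.7 kcal/mol of electronic energy to distort partner B and the electronic interaction energy of -12.7 kcal/mol between them add up to the barrier of 9.5 kcal/mol in electronic energy above the separated molecules at B3LYP-D3(BJ)/def2-SVP in the gas phase. The barrier asked for in the question comes to a barrier of 14.4 kcal/mol in electronic energy with zero-point energy above the separated molecules at ωB97M-V/def2-TZVP//B3LYP-D3(BJ)/def2-SVP in the gas phase. The blind forecast of 13.0 kcal/mol for the barrier in electronic energy with zero-point energy above the separated molecules at ωB97M-V/def2-TZVP//B3LYP-D3(BJ)/def2-SVP in the gas phase was 1.4 kcal/mol too low, which counts as a hit.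

Next comes the geometry of the saddle point. The optimised structure has C5-C2 at 2.25 Å at the transition state. The forecast of 2.22 Å for C5-C2 was 0.03 Å too short, which counts as a hit. For the carbon-oxygen contact the same structure shows O1-C3 at 2.30 Å. The forecast of 2.40 Å for O1-C3 was 0.10 Å too long, which counts as a hit. The finished ring has C5-C2 at 1.44 Å at the product end of the path and O1-C3 at 1.34 Å.

How far have the bonds come at the saddle point? Charges are IAO charges and bond orders are Wiberg bond orders in the IAO basis, at B3LYP-D3(BJ)/def2-SVP. The two new bonds stand at C5-C2 with a bond order of 0.25 at the transition state and O1-C3 with a bond order of 0.21. Within the partners the computed structure has N4-O1 with a bond order of 1.41, C5-N4 with a bond order of 2.11 and C2-C3 with a bond order of 2.60. C5-C2 stands at 20% of its change in bond order, and O1-C3 stands at 17% of its change in bond order. The two forming bonds have made 19% of their change in bond order on average. The structure has a synchronicity of 0.92 at the transition state, and C5-C2 and O1-C3 are about equally far along at the transition state. Of the stretching of the two forming bonds in the imaginary mode, C5-C2 makes up 65%.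

The oxygen end of partner A has -0.39 e on O1 at the reactant end of the path and -0.31 e on O1 at the transition state. Across the two partners the saddle point has a net charge of 0.01 e on partner A at the transition state and a net charge of -0.01 e on partner B at the transition state.

As to the position of the saddle point on the path, the blind forecast that the transition state would be early holds: the transition state is early.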